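Question: how does the transfer of two hydrogen atoms from `CNC` to the carbon-carbon double bond of `[H]/N=C(/C)C=C` run along its path, and how high is its barrier?

The answer starts from the drawn structures. In `[H]/N=C(/C)[CH:1]=[CH2:9]` the carbon C1 is joined to the imine carbon, which also carries a methyl group, and C9 is the terminal methylene end of the chain. In `C[NH:4][CH3:6]` the nitrogen N4 carries the hydrogen H4 and two methyl groups, and one of these is C6 with the hydrogen H6. The products are `[CH2:6]=[N:4]C` and `[H]/N=C(/C)[CH2:1][CH3:9]`. Two bonds form and two break. H6-C9 forms and H4-C1 forms. C6-H6 breaks and N4-H4 breaks. C6-N4 rises to a double bond, and C1-C9 drops to a single bond. At the transition state the reacting atoms form a ring of six atoms.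

From the structures alone a forecaster expected the two hydrogens to behave differently. The forecaster reasoned that C9 should be the electrophilic end of the conjugated chain, so that H6 would travel in a hydride-like way. It reasoned that negative charge would then collect on C1, so that H4 would arrive there in a proton-like way. The forecaster thought this pairing of polarities would keep the barrier from being extreme, but it expected the reorganisation of a bond to hydrogen on a saturated carbon and the loss of conjugation to cost a good deal. It reasoned that the lone pair on N4 would help to loosen C6-H6, so this bond was expected to be the one that opens the sequence. The forecaster judged the bonds made and lost to be of comparable strength, so the transition state should be central. It also expected the proton to finish its move in a distinct second phase, which would give a path in two stages.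

Now the calculation, and its conventions: barriers are counted from the complex of the two partners; unless something else is named they are given in electronic energy, in the gas phase, at B3LYP-D3(BJ)/def2-SVP; bond orders are Wiberg bond orders in the IAO basis and charges are IAO charges.

The top of the path is the place to look at both hydrogens in flight: at 38% of the stretch of the path in which the bonds change the electronic energy at B3LYP-D3(BJ)/def2-SVP in the gas phase is 38.3 kcal/mol above the complex of the two partners, with H6-C9 at 1.23 Å (bond order 0.67), H4-C1 at 1.62 Å (0.23), C6-H6 at 1.60 Å (0.28), N4-H4 at 1.13 Å (0.66). For the sequence of the two hydrogens, along the path C6-H6 changes before N4-H4, and along the path H6-C9 changes before H4-C1. Within the transfer of H6 itself, the blind forecast that C6-H6 would change before H6-C9 along the path stays open: the calculation does not settle it.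

What remains to look at beyond the top is H4 between N4 and C1: at 76% of the stretch of the path in which the bonds change the electronic energy at B3LYP-D3(BJ)/def2-SVP in the gas phase is 18.5 kcal/mol above the complex of the two partners, with H6-C9 at 1.12 Å (bond order 0.91), H4-C1 at 1.11 Å (0.80), C6-H6 at 1.91 Å (0.06), N4-H4 at 1.64 Å (0.11). On the number of phases, the blind forecast that the path would run in two stages does not hold: the path has a single stage. The forecast that the transition state would be central holds: judged by how far the bond changes have come, the transition state is central.

The height of the climb is the last part of the question. The path's own top corresponds to a barrier in electronic energy above the complex of the two partners at B3LYP-D3(BJ)/def2-SVP in the gas phase that comes to 38.3 kcal/mol. A single-point energy on the same geometries yields a barrier in electronic energy above the complex of the two partners at ωB97M-V/def2-TZVP//B3LYP-D3(BJ)/def2-SVP in the gas phase that comes to 46.9 kcal/mol. The blind forecast of 32.0 kcal/mol for the barrier in electronic energy above the complex of the two partners at B3LYP-D3(BJ)/def2-SVP in the gas phase was 6.3 kcal/mol too low.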